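The reactant end of the path is the point where every bond still stands as drawn in the open-chain cation, and the reaction from there reads `CC[C+]([CH:5]=[CH2:8])/[CH:9]=[CH:1]/Cl>>CCC1=[CH:9][C@@H:1](Cl)[CH2:8][CH+:5]1`. As drawn, from left to right, this step is a 4 pi electrocyclic ring closure of a pentadienyl cation.

The reactant `[CH2:8]=[CH:5][C+](/[CH:9]=[CH:1]/Cl)CC` carries its formal positive charge on an unlabelled carbon in the middle of a chain of five carbons. That central carbon holds three groups: an ethyl group and two unsaturated arms. One arm runs through C5, which bears one hydrogen, to C8, a methylene end with two hydrogens. The other arm runs through C9, which also bears one hydrogen, to C1, which bears one hydrogen and the chlorine. The chain therefore reads C8, C5, the central carbon, C9, C1, and its two ends are the atoms that meet in this step. One end, C8, carries hydrogens alone; the other, C1, carries the chlorine, the one atom in the molecule that is neither carbon nor hydrogen. The ethyl group stands on the central carbon, next to C5 and C9, and on neither end of the chain.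

One new bond forms in this step: C8-C1 joins the two ends of the chain, so a ring closes. C8-C5 drops to a single bond. C9-C1 drops to a single bond.

The product `CCC1=[CH:9][C@@H:1](Cl)[CH2:8][CH+:5]1` is a ring of five carbons. Going round it, the members are the ethyl-bearing carbon, C9, C1, C8 and C5, and C5 closes the ring back onto the ethyl-bearing carbon. C8 is a ring methylene with C1 and C5 as its neighbours. C1 is a saturated ring carbon that holds hydrogen, chlorine, C8 and C9, and it is drawn as a stereocentre with a defined configuration. The ring keeps one drawn double bond, which begins at the ethyl-bearing carbon and ends at C9. The formal positive charge is drawn on C5, which bears one hydrogen and stands beside the ethyl-bearing carbon.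

Counted from the minimum at the reactant end of the path, the energies are electronic, at B3LYP-D3(BJ)/def2-SVP in the gas phase; how far a bond has come is measured by the share made of its change in Wiberg bond order from end to end of the path. This step's barrier is 11.8 kcal/mol and its reaction energy -5.6 kcal/mol. At the saddle point C8-C1 measures 2.10 Å (bond order 0.43). At the saddle point the forming bond has come 41% of its way; its class, 55 steps computed alike, has a median of 29%, with eight of ten from 20% to 44%: this step lies inside that span. Halved at the median of their reaction energies, -19.9 kcal/mol, these steps show a median of 26% at the saddle points of the more downhill half and of 40% in the other half: in this class the bonds have come less far at the saddle points of the more downhill steps; this step is of the less downhill half. Beside two other classes computed alike, from the most downhill on, each with its median reaction energy and the median of how far the bonds have come at its saddle points: an epoxidation of an alkene by a peracid (the Prilezhaev reaction), 176 steps: -53.6 kcal/mol, 27%; this step's class, 55 steps: -19.9 kcal/mol, 29%; a 1,5-electrocyclisation of a vinyldiazo compound to a 3H-pyrazole, 70 steps: -2.4 kcal/mol, 41%. Eight of ten or more of the steps of this step's class keep within 15 points of its median; allow for as much on a next step of the class; less far the more downhill that next step is. At the more reliable ωB97M-V/def2-TZVP the median reaction energy for the 1,5-electrocyclisation of a vinyldiazo compound to a 3H-pyrazole would be about -9 kcal/mol in place of -2.4 kcal/mol.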